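Two bonds have to be made in `O=C(C(F)(F)F)[C:1]#[N+:9][S-:5].CN(c1ccccc1)[C:3]#[N:6]>>CN(c1ccccc1)[c:3]1[s:5][n:9][c:1](C(=O)C(F)(F)F)[n:6]1`: C1-N6 and S5-C3. Nothing drawn is cut outright. C1-N9 and N6-C3 are triple bonds on the left, and both atom pairs stay joined in the ring on the right. Looking at the partners, C1 carries a carbonyl with a trifluoromethyl group on it, and the chain runs from C1 through N9, formally positive, to S5, formally negative. In the other molecule, C3 carries a nitrogen bearing a methyl and a phenyl group, and N6 is the end of the cyano group. So S5 meets C3, C1 meets N6, and a ring of five atoms closes: C3, S5, N9, C1, N6.

As drawn, from left to right, this step is a 1,3-dipolar cycloaddition of a nitrile sulfide to a cyano group.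

The saddle point and the minima on both sides were optimised at B3LYP-D3(BJ)/def2-SVP, and every other level here is a single point on those geometries. Two things are open for anyone planning this ring. How high is the barrier, and how much energy does the step release? And how far do those numbers shift from one level to another?

For the numbers that follow, here the level is B3LYP-D3(BJ)/def2-SVP in the gas phase, energies are told in electronic energy and a barrier is measured from the separated molecules, save where something else is named. The calculation puts the step at a 2.9 kcal/mol barrier in electronic energy above the separated molecules at B3LYP-D3(BJ)/def2-SVP in the gas phase. For the whole step, from the two starting molecules to the ring, it finds a -60.9 kcal/mol reaction energy in electronic energy between the separate, relaxed molecules of the two sides at B3LYP-D3(BJ)/def2-SVP in the gas phase.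

Take the basis set next, with the functional kept. This single point yields a 2.8 kcal/mol barrier in electronic energy above the separated molecules at B3LYP-D3(BJ)/6-31G(d)//B3LYP-D3(BJ)/def2-SVP in the gas phase. From B3LYP-D3(BJ)/def2-SVP to B3LYP-D3(BJ)/6-31G(d)//B3LYP-D3(BJ)/def2-SVP the barrier, counted from the separated molecules, moves by 0.1 kcal/mol: the two values count as about the same; both barriers are in electronic energy in the gas phase. The overall step comes to a -61.3 kcal/mol reaction energy in electronic energy between the separate, relaxed molecules of the two sides at B3LYP-D3(BJ)/6-31G(d)//B3LYP-D3(BJ)/def2-SVP in the gas phase.

The last single point changes both functional and basis set. On the same geometries, the saddle point now stands at a 6.6 kcal/mol barrier in electronic energy above the separated molecules at ωB97M-V/def2-TZVP//B3LYP-D3(BJ)/def2-SVP in the gas phase. For the overall step, this single point has a -69.1 kcal/mol reaction energy in electronic energy between the separate, relaxed molecules of the two sides at ωB97M-V/def2-TZVP//B3LYP-D3(BJ)/def2-SVP in the gas phase. From B3LYP-D3(BJ)/def2-SVP to ωB97M-V/def2-TZVP//B3LYP-D3(BJ)/def2-SVP the barrier, counted from the separated molecules, rises by 3.7 kcal/mol; both barriers are in electronic energy in the gas phase.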